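How does a hydrogen molecule add across the carbonyl group of a carboxylic acid in a single step, and what does that cost? The reactants are `C=C(C)C(N)[C:5](O)=[O:2]` and `[H][H]`; the product is `C=C(C)C(N)[CH:5](O)[OH:2]`. In the acid, C5 carries a hydroxyl group, the doubly bonded O2, and a carbon that bears an amino group and an isopropenyl group. In the product, C5 holds Ha and two hydroxyl groups, one of them built from O2 and Hb. Three bonds change as drawn: C5-Ha forms, O2-Hb forms, and Hb-Ha breaks. In addition, C5-O2 drops to a single bond. The alkene, the amino group and the original hydroxyl group are drawn the same on both sides. The four reacting atoms C5, O2, Hb and Ha form a ring of four atoms at the transition state.

Several questions are open. How stretched is the hydrogen molecule at the saddle point, and how close have its two atoms come to carbon and oxygen? Do the two new bonds stand equally far along, or does one outrun the other? Does the hydrogen molecule split evenly, or into a positive and a negative end?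

On the geometry, the calculation gives C5-Ha at 1.59 Å and O2-Hb at 1.27 Å and Hb-Ha at 1.06 Å at the transition state. To turn lengths into a measure of bonding, a convention is needed: by bond order is meant the Wiberg bond order in the IAO basis, by charge the IAO charge, at B3LYP-D3(BJ)/def2-SVP on the data set's geometries. For the two new bonds, the bond order of C5-Ha at the transition state, 0.34, and that of O2-Hb, 0.31, are about the same. In terms of share of change, C5-Ha stands at 37% of its change in bond order at the transition state, and O2-Hb stands at 36% of its change in bond order. The breaking bond gives a different number: Hb-Ha stands at 70% of its change in bond order. Set against either new bond, Hb-Ha is further along than C5-Ha at the transition state. The carbonyl bond is found with a bond order of 1.16 for C5-O2 at the transition state. As to the position of the saddle point between the two sides, the transition state is central.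

The question of how the hydrogen molecule splits is answered by the charges. The calculation assigns a charge of -0.19 e on Ha at the transition state and a charge of 0.31 e on Hb. Their partners in the ring carry a charge of 0.50 e on C5 and a charge of -0.62 e on O2.

Now the energies, for which a convention is stated once: what follows is electronic energy at B3LYP-D3/TZVP in the gas phase wherever nothing else is named, with each barrier counted from the separate reactants, each as the data set optimised it on its own. The energies are the RGD1 data set's own, at B3LYP-D3/TZVP; the set assigned the saddle point to this reaction with a trained classifier and reports no path followed from it at a DFT level; bond orders and charges are ours, at B3LYP-D3(BJ)/def2-SVP on the data set's geometries. For the forward direction the calculation gives a barrier of 71.3 kcal/mol in electronic energy at B3LYP-D3/TZVP in the gas phase (above the separate reactants, each as the data set optimised it on its own). The comparison of the two sides comes out as a reaction energy of -10.7 kcal/mol in electronic energy at B3LYP-D3/TZVP in the gas phase (between the molecules of the two sides, each as the data set optimised it on its own). For the way back the calculation gives a reverse barrier of 82.0 kcal/mol in electronic energy at B3LYP-D3/TZVP in the gas phase (above the product as the data set optimised it on its own).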